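Read as drawn, the diene `C[C:5]([CH:4]=[CH2:9])=[CH2:2]` carries a methyl group on C5, between the methylene end C2 and the unsubstituted vinyl unit C4-C9. Its partner `CC(=O)/[CH:7]=[CH:3]/Cl` bears an acetyl group on C7 and a chlorine atom on C3. Two bonds form, C9-C3 and C2-C7. The product `CC(=O)[C@H:7]1[CH2:2][C:5](C)=[CH:4][CH2:9][C@@H:3]1Cl` is a six-membered carbocycle in which C4-C5 rises to a double bond, while C2-C5, C4-C9 and C3-C7 drop to single bonds. The reacting atoms make up a ring of six at the saddle point, which is of the exo type, with the acetyl carbonyl group s-cis to the reacting C3-C7 double bond.

The forecaster reasoned that the acetyl group, conjugated with the alkene, would ease the approach of the methyl-substituted diene. It thought that the chlorine on C3 would add little electronically. The forecaster judged that joining C7 to C2 should carry a penalty against the other orientation, and that the exo arrangement should give up some stabilisation. On the product side, the forecaster argued that the exchange of two pi bonds for two sigma bonds should release energy, and that the lost conjugation of the enone should offset only a small part.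

A convention comes before any energy: unless something else is named, an energy here is an electronic energy at ωB97M-V/def2-TZVP on geometries from B3LYP-D3(BJ)/def2-SVP in the gas phase, and a barrier is counted from the separated molecules. For this saddle point the calculation gives an 18.5 kcal/mol barrier in electronic energy above the separated molecules at ωB97M-V/def2-TZVP//B3LYP-D3(BJ)/def2-SVP in the gas phase. Concerning that height, the blind forecast of 21.0 kcal/mol for the barrier in electronic energy above the separated molecules at ωB97M-V/def2-TZVP//B3LYP-D3(BJ)/def2-SVP in the gas phase was 2.5 kcal/mol too high. The blind forecast of -37.0 kcal/mol for the reaction energy in electronic energy between the separate, relaxed molecules of the two sides at ωB97M-V/def2-TZVP//B3LYP-D3(BJ)/def2-SVP in the gas phase was 12.0 kcal/mol too high.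

The same saddle point can be quoted in other kinds of energy. As a start, going from electronic energy to electronic energy with zero-point energy at B3LYP-D3(BJ)/def2-SVP in the gas phase raises the barrier, counted from the separated molecules, by 1.5 kcal/mol. Thermal terms come next: going from electronic energy to enthalpy at B3LYP-D3(BJ)/def2-SVP in the gas phase moves the barrier, counted from the separated molecules, by 0.8 kcal/mol, which counts as about the same. The free energy of activation is the difference in Gibbs energy between the saddle point and the chosen starting state, entropy included, at a stated temperature and standard state. With harmonic frequencies, going from electronic energy to free energy (harmonic, 1 atm) at B3LYP-D3(BJ)/def2-SVP in the gas phase raises the barrier, counted from the separated molecules, by 14.3 kcal/mol. With the low modes treated after Grimme, one obtains a 33.6 kcal/mol barrier in free energy (low modes after Grimme, 1 atm) above the separated molecules at ωB97M-V/def2-TZVP//B3LYP-D3(BJ)/def2-SVP in the gas phase. The change of standard state leaves a 30.9 kcal/mol barrier in free energy (harmonic, 1 M) above the separated molecules at ωB97M-V/def2-TZVP//B3LYP-D3(BJ)/def2-SVP in the gas phase.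

The level of theory is the next variable, with the geometries untouched: with the saddle point and the minima on both sides kept as optimised at B3LYP-D3(BJ)/def2-SVP, the barrier in electronic energy above the separated molecules in the gas phase comes to 11.7 kcal/mol at B3LYP-D3(BJ)/def2-SVP, 12.9 kcal/mol at PBE0-D3(BJ)/def2-TZVP, 16.3 kcal/mol at ωB97X-D/def2-SVP and 18.5 kcal/mol at ωB97M-V/def2-TZVP. The medium is the remaining one. For the polar case, going from the gas phase to the SMD (solvation model based on density) continuum model of acetonitrile at B3LYP-D3(BJ)/def2-SVP, in electronic energy, moves the barrier, counted from the separated molecules, by 0.3 kcal/mol, which counts as about the same. For the other solvent, going from the gas phase to the SMD (solvation model based on density) continuum model of toluene at B3LYP-D3(BJ)/def2-SVP, in electronic energy, moves the barrier, counted from the separated molecules, by 0.4 kcal/mol, which counts as about the same.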